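In `c1(cc(c(cc1)C(F)(F)F)NC(=O)NS(/[CH:8]=[CH:3]/c1sccn1)(=O)=O)C(F)(F)F.o1[cH:7][cH:2][cH:9][cH:1]1>>c1(C(F)(F)F)cc(c(C(F)(F)F)cc1)NC(=O)NS(=O)([C@H:8]1[C@H:3](c2nccs2)[C@@H:1]2[CH:9]=[CH:2][C@H:7]1O2)=O`, the alkene of the substrate carries a different group at each carbon. C8 bears the sulfonyl group, which continues through a urea unit to an aryl ring with two trifluoromethyl groups. C3 bears a thiazole ring, attached at the ring carbon between nitrogen and sulfur. Each alkene carbon also has one hydrogen. In the furan, C1 and C7 are the two carbons bonded to the ring oxygen, each with one hydrogen, and C9 and C2 lie between them.

Read left to right, the step is a Diels-Alder reaction.

Two bonds form, C3-C1 and C8-C7, and the ring oxygen bridges C1 and C7 in the product. C8-C3 turns into a single bond, C9-C2 rises to a double bond, and C1-C9 and C2-C7 drop to single bonds.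

How large is the barrier, and where does the step finish?

Energies and geometries were taken from OrbMol v2 (a neural network potential). The potential imitates ωB97M-V/def2-TZVPD. Energies and geometries both include a correction from a small network trained on related steps at the potential's target DFT level.

The two alkene carbons carry different groups. Are the two new bonds alike at the saddle point? In the calculation, C3-C1 at the transition state, 2.05 Å, is shorter than C8-C7, 2.21 Å. The product has C3-C1 of length 1.56 Å at the product end of the path and a C8-C7 distance of 1.57 Å at the path's product end.

In what comes next, GFN2-xTB yielded charges and Wiberg bond orders. How much bonding joins the two partners at the transition state? The transition state has a C3-C1 bond order of 0.38 in the transition structure and a C8-C7 bond order of 0.32. What of the bonds within each partner? The alkene unit shows a C8-C3 bond order of 1.45. The furan ring shows a C1-C9 bond order of 1.29, a C9-C2 bond order of 1.55 and a C2-C7 bond order of 1.32.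

Which partner gives up charge? The furan has given up electron density at the saddle point, and the substrate has taken up electron density at the saddle point.

From here on, counting starts at the complex of both partners, in gas-phase electronic energy. Computed for this step is a 20.4 kcal/mol barrier. Between reactants and product, the computation gives a -10.4 kcal/mol reaction energy, between the path's two minima. Only one starting arrangement and conformer of the partners was followed. The sulfonyl group on the alkene lies away from the diene (exo), and the other approach is not told here.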